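Bonds to make and bonds to give up, named by label, can be read straight off the drawn reaction: `O=[C:7]=[CH:6]F.C[Si](C)(C)OC[CH:5]=[O:8]>>C[Si](C)(C)OC[C@H:5]1[C@@H:6](F)[C:7](=O)[O:8]1`. The step drawn here, read from left to right, is a [2+2] cycloaddition of a ketene with a carbonyl compound to a beta-lactone. C6-C5 and C7-O8 are the two new bonds. No bond breaks outright in this drawing. C6-C7 drops to a single bond, and C5-O8 drops to a single bond.

One molecule is fluoroketene. Its carbon C7 has a double bond to C6 and a second double bond to an oxygen that carries no label. That oxygen stays on C7 on both sides of the drawing. C6, the other ketene carbon, bears one fluorine and one hydrogen.

The other molecule is an aldehyde. Its carbonyl carbon C5 has a double bond to O8 and bears one hydrogen and a methylene group. The methylene group is joined to an oxygen, and that oxygen is joined to the silicon of a trimethylsilyl group, which makes this end of the molecule a silyl ether. None of the bonds in that chain stands among the changes.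

Each molecule brings two reacting atoms: C6 and C7 from the ketene, C5 and O8 from the aldehyde. C6 pairs with C5, and C7 pairs with O8. What is new in the product is a four-membered ring of C5, C6, C7 and O8. In it, C7 is the carbonyl carbon of a lactone, bonded to O8 and C6. C6 keeps its fluorine and hydrogen, C5 keeps its hydrogen and its silyl ether arm, and both are now stereocentres, each drawn with one defined configuration.

In this class two molecules meet at the saddle point; level, geometries and harmonic frequencies: B3LYP-D3(BJ)/def2-SVP; ideal gases, 298.15 K, 1 atm each; barriers count from the separated molecules. Added here are the changes in zero-point energy and thermal enthalpy and the entropy term, which is minus the temperature times the change in entropy. This reaction's barrier: 4.7 kcal/mol in electronic energy, 20.6 kcal/mol in free energy; the correction is +15.9 kcal/mol. The entropy term alone comes to +14.9 kcal/mol: at the saddle point two molecules move as one unit, and free motion has turned into vibration. 380 reactions of the class are counted: their median correction is +14.2 kcal/mol, and four of five run from +13.6 kcal/mol to +15.1 kcal/mol; here it lies over that range. Adding 14.2 kcal/mol to the electronic barrier of each of these reactions gave the one in free energy to within 0.9 kcal/mol in at least four cases in five: the margin to keep. Here: 4.7 kcal/mol plus 14.2 kcal/mol makes 18.9 kcal/mol, against 20.6 kcal/mol computed: 1.7 kcal/mol apart, outside the margin.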